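How does `C=CC#[N+][O-]` add to `C=CCN1C(=O)C=CC1=O`: at which double bond, and which way round?

Begin with the ring of five atoms in which the bonds change. Three of them come from `C=C[C:1]#[N+:8][O-:6]`: C1, N8 and O6. The other two come from a carbon-carbon double bond of the partner, and the partner offers two such bonds. One stands in the side chain on the ring nitrogen, as in `O=C1C=CC(=O)N1C[CH:3]=[CH2:10]`: C3 carries the methylene group that leads to that nitrogen, and C10 is the terminal carbon. The other stands inside the ring, as in `C=CCN1C(=O)[CH:9]=[CH:2]C1=O`, between C9 and C2, each of them joined to a carbonyl group. That makes three paths to follow.

On path 1, C1-C10 forms and O6-C3 forms, C10-C3 drops to a single bond, C1-N8 drops to a double bond, and the product is `C=C[C:1]1=[N:8][O:6][C@@H:3](CN2C(=O)C=CC2=O)[CH2:10]1`, with the side chain on the carbon next to oxygen. Path 2 uses the same double bond the other way round: C1-C3 forms, O6-C10 forms, C3-C10 drops to a single bond, C1-N8 drops to a double bond, and the product is `C=C[C:1]1=[N:8][O:6][CH2:10][C@H:3]1CN1C(=O)C=CC1=O`, with the side chain on the carbon next to C1. Path 3 turns to the ring double bond: C1-C9 forms, O6-C2 forms, C1-N8 drops to a double bond, C9-C2 drops to a single bond, and the product is `C=CCN1C(=O)[C@H]2C(C=C)=NO[C@H]2C1=O`, where the new ring shares that bond with the old one and the side chain keeps its double bond.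

Three questions stand open. How far have the new bonds come at each transition state? How high is each barrier? And what sets the transition states apart?

Two definitions come in here. Bond orders are Wiberg bond orders in the IAO basis and charges are IAO charges, at B3LYP-D3(BJ)/def2-SVP.

On path 1, with C1-C10 and O6-C3 forming, the two forming bonds have made 27% of their change in bond order on average at the transition state of path 1. Across the ring, the atoms carry a charge of -0.30 e on C10, a charge of -0.10 e on C3 and a charge of -0.33 e on O6.

On path 2, with C1-C3 and O6-C10 forming, the two forming bonds have made 28% of their change in bond order on average at the transition state of path 2. Across the ring, the atoms carry a charge of -0.16 e on C3, a charge of -0.24 e on C10 and a charge of -0.31 e on O6.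

On path 3, with C1-C9 and O6-C2 forming, the two forming bonds have made 28% of their change in bond order on average at the transition state of path 3. Across the ring, the atoms carry a charge of -0.21 e on C9, a charge of -0.15 e on C2 and a charge of -0.28 e on O6.

Now for the heights. What follows is electronic energy at ωB97M-V/def2-TZVP on geometries from B3LYP-D3(BJ)/def2-SVP in the gas phase wherever nothing else is named, with each barrier counted from the separated molecules. The three paths start from the same two molecules. Set them side by side. In rising order of the barrier in electronic energy above the separated molecules at ωB97M-V/def2-TZVP//B3LYP-D3(BJ)/def2-SVP in the gas phase: path 3, 7.2 kcal/mol; path 1, 10.5 kcal/mol; path 2, 12.6 kcal/mol. Path 3 is favoured over path 1, of the paths computed, and the barrier in electronic energy above the separated molecules at ωB97M-V/def2-TZVP//B3LYP-D3(BJ)/def2-SVP in the gas phase of path 1 lies 3.3 kcal/mol above that of path 3. The series spans a range of 5.4 kcal/mol between the lowest and the highest value of the barrier in electronic energy above the separated molecules at ωB97M-V/def2-TZVP//B3LYP-D3(BJ)/def2-SVP in the gas phase in the series.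

What sets the transition states apart? Start with the position on the path: the transition state is early in all three paths. How evenly do the two new bonds come along in each of them? In rising order of the synchronicity at the transition state: path 1, 0.82; path 3, 0.88, and path 2, 0.90, about the same.

Then the products. In rising order of the reaction energy in electronic energy between the separate, relaxed molecules of the two sides at ωB97M-V/def2-TZVP//B3LYP-D3(BJ)/def2-SVP in the gas phase: path 1, -54.2 kcal/mol; path 2, -51.8 kcal/mol, and path 3, -50.9 kcal/mol, about the same.

A second set of barrier heights stands beside these. Path 1 has a barrier of 5.1 kcal/mol in electronic energy above the separated molecules at B3LYP-D3(BJ)/def2-SVP in the gas phase on path 1. Path 2 has a barrier of 7.5 kcal/mol in electronic energy above the separated molecules at B3LYP-D3(BJ)/def2-SVP in the gas phase on path 2. Path 3 has a barrier of 1.3 kcal/mol in electronic energy above the separated molecules at B3LYP-D3(BJ)/def2-SVP in the gas phase on path 3.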